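Bonds to make and break, labels as in `c1cccc2[nH]c(c([CH:1]=[O:10])c12)Cc1c[nH]c2c1cccc2Cl.C1CCC[C:11]([N:8]2CCC[C@H]2[C:6]([OH:9])=O)=[CH:2]1>>[C@H]1([C:6]([O-:9])=O)/[N+:8](CCC1)=[C:11]1\[C@@H:2]([C@@H:1]([OH:10])c2c3ccccc3[nH]c2Cc2c3c([nH]c2)c(ccc3)Cl)CCCC1`: C1-C2 forms, O10-H9 forms, H9-O9 breaks. So C1, the aldehyde carbon, gets a new bond to C2, the enamine carbon, and H9 sits on O9 in the reactants and on O10 in the product. C11-C2 becomes a single bond, N8-C11 turns into a double bond, and O10-C1 drops to a single bond. In the product N8 carries a positive formal charge and O9 a negative one. The substrate has two indole units joined by a methylene group, with the aldehyde on one of them and the chlorine on the other.

The step is an addition of a proline enamine to an aldehyde.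

How high is the barrier of this step? In which kind of energy, and counted from what? A number needs its convention: the zero is the separate molecules, with gas-phase electronic energy, unless noted. The neural network potential OrbMol v2 yielded the energies and structures. This step has a 6.5 kcal/mol barrier above the isolated molecules, in electronic energy. The path was followed from one starting conformer.

Now the kind of energy. The treatment of low modes after Grimme places each vibration's entropy between that of a harmonic oscillator and that of a free rotor, the softer the vibration, the closer to the rotor, while zero-point energy and enthalpy stay harmonic. Free energy (1 atm, 298 K, Grimme's treatment of low modes) instead of electronic energy raises the barrier measured from the isolated molecules by 15.8 kcal/mol. The step then has a 22.3 kcal/mol barrier above the isolated molecules, in free energy.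

Next question: from where is the barrier counted? The two partners can count as separated molecules or as the pair they form. Take the other zero and this step has a 20.0 kcal/mol barrier above the complex of the two partners, in electronic energy. From the partners' complex the electronic barrier is 13.5 kcal/mol higher than from the separate molecules. The same saddle point also carries a 20.3 kcal/mol barrier above the two partners' complex, in free energy.

This step shows a reaction energy that comes to 4.2 kcal/mol from one end of the path to the other (a count that starts at the reactant complex), in electronic energy. The potential imitates ωB97M-V with def2-TZVPD. To agree with DFT on similar steps, the energy of the saddle point was lowered by three tenths of a kcal/mol. Zero-point energy is not part of the electronic energies, while a hydrogen moves in this step.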